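What sits on and next to the reacting atoms can be read off the reaction as drawn: `N#Cc1ccc(C[N+:5]([B-:6](F)(F)[CH2:2][CH:8]=[CH2:7])=[CH2:4])cc1>>N#Cc1ccc(C[N:5]([B:6](F)F)[CH2:4][CH2:7][CH:8]=[CH2:2])cc1`.

The step drawn here, read from left to right, is a transfer of the allyl group from boron to the imine carbon within the adduct of an allylborane with an imine, over a ring of six, giving an aminoborane.

Which groups surround the reacting atoms in the reactant? N5 bears a formal positive charge and three groups: the methylene end C4, joined to it by a double bond; a benzyl group with a cyano group at the para position; and B6. B6 bears a formal negative charge and holds two fluorines, N5 and C2. C2 is a methylene carbon joined by a single bond to C8, and C8 carries one hydrogen and a double bond to the terminal methylene C7.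

Which bonds change between these atoms? C7-C4 forms, a new carbon-carbon bond between the terminal methylene of the allyl group and the methylene end on N5. C2-B6 breaks. N5-C4 drops to a single bond. C7-C8 drops to a single bond, and C8-C2 rises to a double bond.

What does the product look like at these atoms? N5 and B6 carry no formal charge, and B6 has three neighbours, the two fluorines and N5. A chain of four carbons, C4, C7, C8 and C2, stands on N5 and ends in a terminal methylene at C2.

What shape do the reacting atoms take at the saddle point? There they form a ring of six atoms in a chair.

Each barrier stands above the reactant at its lowest located minimum; barriers are told in electronic energy, at B3LYP-D3(BJ)/def2-SVP; nothing was optimised in a solvent model: the gas-phase geometries are kept, and the energy in such a model is computed on them as they are. This step has a barrier of 4.7 kcal/mol in the gas phase and one of 5.4 kcal/mol in a conductor-like polarizable continuum model of toluene; the shift with the change of medium is +0.7 kcal/mol. Across the 81 steps counted in this class, the median of the shifts is +1.2 kcal/mol, and +0.5 kcal/mol to +1.8 kcal/mol is the span of eight in ten; this step is one of the counted; it lies within that span. Should a further step of the class come up, add 1.2 kcal/mol to its barrier in the gas phase to estimate the one in the conductor-like model of toluene; the margin that goes with the estimate is 0.7 kcal/mol, the span's greatest distance from the median; such a margin leaves the continuum model's own error aside; more than half of the median shift is margin here (0.7 kcal/mol of 1.2 kcal/mol): the direction carries to a further step, the size much less so. On the present step 4.7 kcal/mol plus 1.2 kcal/mol comes out at 5.9 kcal/mol, while the conductor-like model of toluene gives 5.4 kcal/mol, and that leaves 0.5 kcal/mol, inside the margin; with nothing added the gap would be 0.7 kcal/mol.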